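As drawn, the step is `C[C:2](/[C:9](N)=[CH:3]\N)=[C:1](/C)N>>C[C:2]1=[C:9](N)[CH:3](N)[C:1]1(C)N`, and the groups on its four reacting carbons can be read straight off. The end carbon C1 bears a methyl group and an amino group, and the other end carbon, C3, bears an amino group and a hydrogen. The inner carbons C2 and C9 carry a methyl group and an amino group respectively. C1-C3 forms, which closes a four-membered carbon ring in the product. C9-C3 drops to a single bond, C9-C2 rises to a double bond, and C2-C1 drops to a single bond. At the saddle point the reacting atoms form a ring of four atoms.

The saddle point and the minima on both sides were optimised at B3LYP-D3(BJ)/def2-SVP in gas phase. The three further levels, B3LYP/def2-SVP, M06-2X/def2-TZVP and ωB97M-V/def2-TZVP, are single points on those geometries. How high is the barrier at each level, what reaction energy does each assign, and how far does each barrier stand from the one at the level of the geometries?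

What follows is electronic energy at B3LYP-D3(BJ)/def2-SVP in the gas phase wherever nothing else is named, with each barrier counted from the minimum at the reactant end of the path. For the closure at C1-C3, the calculation gives a barrier of 38.8 kcal/mol in electronic energy above the minimum at the reactant end of the path at B3LYP-D3(BJ)/def2-SVP in the gas phase. The first of the single points yields a barrier of 39.0 kcal/mol in electronic energy above the minimum at the reactant end of the path at B3LYP/def2-SVP//B3LYP-D3(BJ)/def2-SVP in the gas phase. Next comes a barrier of 42.6 kcal/mol in electronic energy above the minimum at the reactant end of the path at M06-2X/def2-TZVP//B3LYP-D3(BJ)/def2-SVP in the gas phase. The remaining single point yields a barrier of 41.2 kcal/mol in electronic energy above the minimum at the reactant end of the path at ωB97M-V/def2-TZVP//B3LYP-D3(BJ)/def2-SVP in the gas phase.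

Now the two ends of the path. The optimised minima have a reaction energy in electronic energy between the minima at the two ends of the path at B3LYP-D3(BJ)/def2-SVP in the gas phase that comes to 9.2 kcal/mol. The first single point returns a reaction energy in electronic energy between the minima at the two ends of the path at B3LYP/def2-SVP//B3LYP-D3(BJ)/def2-SVP in the gas phase that comes to 8.5 kcal/mol. Next comes a reaction energy in electronic energy between the minima at the two ends of the path at M06-2X/def2-TZVP//B3LYP-D3(BJ)/def2-SVP in the gas phase that comes to 7.9 kcal/mol. The remaining single point returns a reaction energy in electronic energy between the minima at the two ends of the path at ωB97M-V/def2-TZVP//B3LYP-D3(BJ)/def2-SVP in the gas phase that comes to 5.3 kcal/mol.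

What remains is how each barrier stands against the one at the level of the geometries. The dispersion term comes in its own right: at B3LYP-D3(BJ)/def2-SVP, in electronic energy, the D3(BJ) dispersion term moves the barrier, counted from the minimum at the reactant end of the path, by 0.2 kcal/mol, which counts as about the same. Turning to the other two levels, set against B3LYP-D3(BJ)/def2-SVP, M06-2X/def2-TZVP//B3LYP-D3(BJ)/def2-SVP raises the barrier, counted from the minimum at the reactant end of the path, by 3.8 kcal/mol, both in electronic energy in the gas phase. Finally, set against B3LYP-D3(BJ)/def2-SVP, ωB97M-V/def2-TZVP//B3LYP-D3(BJ)/def2-SVP raises the barrier, counted from the minimum at the reactant end of the path, by 2.4 kcal/mol, both in electronic energy in the gas phase.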